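Note to self: what sits on or next to the reacting atoms can be read straight off the drawing, `FC(F)[C:8]1=[C:6](c2ccccc2)[O:5][C:10](=[O:4])[C:1]1=[O:2]>>[O+:4]#[C-:10].FC(F)[C:8]([C:6](c1ccccc1)=[O:5])=[C:1]=[O:2]`. The step drawn here, read from left to right, is a loss of carbon monoxide from a furan-2,3-dione to an alpha-oxoketene.

Left side, one molecule: a five-membered ring of four carbons and one oxygen. C10 carries O4 as a carbonyl oxygen and is bonded to the ring oxygen O5 and to C1. C1 carries O2 as a carbonyl oxygen and is bonded to C8. C8 holds a difluoromethyl group and has a drawn double bond to C6. C6 holds a phenyl group and is bonded to O5. None of the ring atoms has a hydrogen; the one hydrogen outside the phenyl group is on the difluoromethyl carbon.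

Right side, two molecules. One is carbon monoxide, made of C10 and O4 alone, with a formal negative charge on C10 and a formal positive charge on O4. The other is the alpha-oxoketene, an open chain in which C8 is bonded to C1, to C6 and to the difluoromethyl group. O5 is now a carbonyl oxygen on C6, and C1 has double bonds to both O2 and C8.

Two bonds break, O5-C10 and C10-C1, and those are the two links between C10 and the ring. No bond on the right joins two atoms that were unbonded on the left. O5-C6 rises to a double bond, and C8-C6 drops to a single bond. C10-O4 is drawn double on the left and triple on the right.

Electronic energies in the gas phase are used throughout; each reaction energy is taken between the separate, relaxed molecules of the two sides; the geometries come from B3LYP-D3(BJ)/def2-SVP and stay the same at both levels. The reaction energy of this step is 24.3 kcal/mol at B3LYP-D3(BJ)/def2-SVP, 16.2 kcal/mol at B3LYP-D3(BJ)/def2-TZVP: a shift of -8.1 kcal/mol. For this class (350 counted steps), the shift has a median of -6.6 kcal/mol, eight of ten from -7.7 kcal/mol to -6.1 kcal/mol; this step is among those counted and lies under that span. For a further step in this class, take 6.6 kcal/mol off its reaction energy at B3LYP-D3(BJ)/def2-SVP to estimate the one at B3LYP-D3(BJ)/def2-TZVP, usually to within 1.1 kcal/mol, as far as that span reaches from the median; the margin tells how well the one level can stand in for the other in this class, not how accurate either is. For this step the rule yields 24.3 kcal/mol less 6.6 kcal/mol, that is 17.7 kcal/mol; the value computed at B3LYP-D3(BJ)/def2-TZVP is 16.2 kcal/mol, a gap of 1.5 kcal/mol, outside the margin.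

How often such an estimate holds was counted on some computed cases of the class; for further cases it may hold less often.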